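On the azide `C[N:8]=[N+:2]=[N-:4]`, the end nitrogen N8 carries a methyl group and the other end, N4, carries nothing at all. On the alkyne `C[C:1]#[C:9]C(OC)OC`, C1 carries a methyl group and C9 carries a dimethoxymethyl group. The reaction as drawn is `C[N:8]=[N+:2]=[N-:4].COC(OC)[C:9]#[C:1]C>>COC(OC)[c:9]1[n:4][n:2][n:8](C)[c:1]1C`.

As drawn, from left to right, this step is a 1,3-dipolar cycloaddition of an azide to an alkyne.

Two bonds form in this step, N8-C1 and N4-C9. The product `COC(OC)[c:9]1[n:4][n:2][n:8](C)[c:1]1C` is a ring of five atoms. In that ring the methyl-bearing N8 sits beside the methyl-bearing C1, and C9 with its dimethoxymethyl group sits beside N4.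

Anyone planning this reaction wants one figure for how hard the step is. What is that figure? Does it stay the same when the energy is counted another way? And what happens to it when the same geometries go to another method?

Unless something else is named, barriers are counted from the separated molecules and given in electronic energy, in the gas phase, at ωB97M-V/def2-TZVP//B3LYP-D3(BJ)/def2-SVP. The calculation gives the step a 20.3 kcal/mol barrier in electronic energy above the separated molecules at ωB97M-V/def2-TZVP//B3LYP-D3(BJ)/def2-SVP in the gas phase. That is the bare starting figure, and the other kinds of energy can now be taken one at a time. Next along comes a 21.1 kcal/mol barrier in electronic energy with zero-point energy above the separated molecules at ωB97M-V/def2-TZVP//B3LYP-D3(BJ)/def2-SVP in the gas phase.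

The enthalpy of activation is the difference in heat content between the saddle point and the separated molecules, taken at constant pressure. For this step the enthalpy entry is a 20.6 kcal/mol barrier in enthalpy above the separated molecules at ωB97M-V/def2-TZVP//B3LYP-D3(BJ)/def2-SVP in the gas phase.

Free energy comes next, in four versions. The opening version is a 33.1 kcal/mol barrier in free energy (harmonic, 1 atm) above the separated molecules at ωB97M-V/def2-TZVP//B3LYP-D3(BJ)/def2-SVP in the gas phase. With the low modes handled another way, the figure is a 33.9 kcal/mol barrier in free energy (low modes after Grimme, 1 atm) above the separated molecules at ωB97M-V/def2-TZVP//B3LYP-D3(BJ)/def2-SVP in the gas phase. A change of standard state then gives a 31.2 kcal/mol barrier in free energy (harmonic, 1 M) above the separated molecules at ωB97M-V/def2-TZVP//B3LYP-D3(BJ)/def2-SVP in the gas phase. Both changes at once give a 32.0 kcal/mol barrier in free energy (low modes after Grimme, 1 M) above the separated molecules at ωB97M-V/def2-TZVP//B3LYP-D3(BJ)/def2-SVP in the gas phase.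

Now keep the structures as they are and swap the method used to price them. On the geometries optimised at B3LYP-D3(BJ)/def2-SVP, the saddle point's and those of the minima on both sides, the barrier in electronic energy above the separated molecules in the gas phase comes to 14.6 kcal/mol at B3LYP-D3(BJ)/def2-SVP, 20.4 kcal/mol at B3LYP/6-31G(d), 18.0 kcal/mol at PBE0-D3(BJ)/def2-TZVP, 18.6 kcal/mol at ωB97X-D/def2-SVP and 20.3 kcal/mol at ωB97M-V/def2-TZVP. Each of these methods can also be held against the one that built the geometries. Here, in electronic energy in the gas phase, the change from B3LYP-D3(BJ)/def2-SVP to B3LYP/6-31G(d)//B3LYP-D3(BJ)/def2-SVP raises the barrier, counted from the separated molecules, by 5.8 kcal/mol. In the same way, in electronic energy in the gas phase, the change from B3LYP-D3(BJ)/def2-SVP to PBE0-D3(BJ)/def2-TZVP//B3LYP-D3(BJ)/def2-SVP raises the barrier, counted from the separated molecules, by 3.4 kcal/mol. And in electronic energy in the gas phase, the change from B3LYP-D3(BJ)/def2-SVP to ωB97X-D/def2-SVP//B3LYP-D3(BJ)/def2-SVP raises the barrier, counted from the separated molecules, by 4.0 kcal/mol.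

Where does the step lead once the ring is made?

The step has a reaction energy of -71.0 kcal/mol in electronic energy between the minima at the two ends of the path at ωB97M-V/def2-TZVP//B3LYP-D3(BJ)/def2-SVP in the gas phase. The ring closure shows a reaction energy of -68.0 kcal/mol in electronic energy between the minima at the two ends of the path at B3LYP-D3(BJ)/def2-SVP in the gas phase.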